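Put yourself in the forecaster's seat, with nothing before you but the two drawings. The forecaster thought at once that this step would be very costly. Here is what it was looking at: `N[N:4]1C[CH:7]=[CH:1]N[C:9]1=O>>N[N:4]1C[CH:7]1[CH:1]1N[C:9]1=O`.

What can you read off the drawing yourself? The reactant `N[N:4]1C[CH:7]=[CH:1]N[C:9]1=O` is one six-membered ring. In it N4 carries an exocyclic amino group and is bonded to the carbonyl carbon C9. C7 and C1 share the ring's double bond, and C1 is bonded to the other ring nitrogen. In the product `N[N:4]1C[CH:7]1[CH:1]1N[C:9]1=O` that ring is gone. N4-C9 breaks. N4-C7 forms and gives a three-membered ring with nitrogen in it. C9-C1 forms and gives a second three-membered ring, which holds the carbonyl group. C1-C7 drops to a single bond and joins the two small rings. The four reacting atoms, N4, C9, C1 and C7, form a ring of four at the transition state.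

How did the forecaster get from there to its guesses? The forecaster reasoned that two small rings would have to be built at once. It reasoned that the reactant would have to give up the delocalisation of N4 into the carbonyl group and the conjugation of the other ring nitrogen with the double bond. The forecaster judged that neither the amino group on N4 nor the carbonyl oxygen would help. From all this it expected a strongly uphill reaction with a very high barrier. The forecaster inferred that so uphill a step should have a late transition state. It expected the two new bonds to be substantially advanced at the top. The forecaster thought that the new carbon-carbon bond should be the longer of the two new bonds, since carbon-carbon bonds were thought to be longer at rest.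

Now turn to the saddle point itself. What does the geometry look like there? For the carbon-carbon contact the calculation gives a C9-C1 distance of 1.62 Å at the transition state, against a C9-C1 distance of 1.49 Å at the product end of the path. On that length: the blind forecast of 1.95 Å for C9-C1 at the transition state was 0.33 Å too long. For the closing of nitrogen onto carbon the calculation gives an N4-C7 distance of 1.75 Å, against an N4-C7 distance of 1.46 Å at the product end of the path. On that length: the blind forecast of 1.88 Å for N4-C7 at the transition state was 0.13 Å too long, which counts as a hit. The guess that C9-C1 would be the longer of the two new bonds does not hold: at the transition state it is the shorter. The bond that opens appears with an N4-C9 distance of 1.69 Å, against an N4-C9 distance of 1.38 Å at the reactant end of the path.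

Which motion carries the molecule over the top? The saddle point has a single imaginary frequency of 646i cm-1. Within that mode, N4-C7 makes up 50% of the stretching of the three forming and breaking bonds in the imaginary mode, and C9-C1 makes up 35% of the stretching of the three forming and breaking bonds in the imaginary mode.

How far have the bonds come? One word on terms: by bond order is meant the Wiberg bond order in the IAO basis, by charge the IAO charge, at B3LYP-D3(BJ)/def2-SVP. According to the calculation, C9-C1 has made 71% of its change in bond order at the transition state, and N4-C7 has made 60% of its change in bond order. For the opening bond, N4-C9 has made 47% of its change in bond order. The calculation adds that on average the three forming and breaking bonds stand at 59% of their change in bond order, with a synchronicity of 0.89 at the transition state. As for the course of the changes, along the path the bonds change in one stage. On the place of the saddle point along the way: the blind forecast that the transition state would be late does not hold: this is a central transition state.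

That leaves the energies, and you need the convention for them: what follows is electronic energy at ωB97M-V/def2-TZVP on geometries from B3LYP-D3(BJ)/def2-SVP in the gas phase wherever nothing else is named, with each barrier counted from the minimum at the reactant end of the path. How do the two ends of the path stand to one another? The calculation gives a reaction energy in electronic energy between the minima at the two ends of the path at ωB97M-V/def2-TZVP//B3LYP-D3(BJ)/def2-SVP in the gas phase that comes to 69.2 kcal/mol. And how high is the top? The geometry's own method gives a barrier in electronic energy above the minimum at the reactant end of the path at B3LYP-D3(BJ)/def2-SVP in the gas phase that comes to 115.6 kcal/mol. A second functional gives a barrier in electronic energy above the minimum at the reactant end of the path at M06-2X/def2-TZVP//B3LYP-D3(BJ)/def2-SVP in the gas phase that comes to 112.0 kcal/mol. The third gives a barrier in electronic energy above the minimum at the reactant end of the path at ωB97M-V/def2-TZVP//B3LYP-D3(BJ)/def2-SVP in the gas phase that comes to 111.9 kcal/mol. On this height: the blind forecast of 78.0 kcal/mol for the barrier in electronic energy above the minimum at the reactant end of the path at ωB97M-V/def2-TZVP//B3LYP-D3(BJ)/def2-SVP in the gas phase was 33.9 kcal/mol too low.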